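In `COc1cc[c:3](=[O:5])[nH:6]n1.[OH2:2]>>COc1cc[c:3]([OH:5])[n:6]n1.[OH2:2]`, two bonds form, H6-O2 and O5-H2, and two break, H6-N6 and O2-H2. The step drawn here, read from left to right, is a tautomerisation by a 1,3-proton shift over one relay molecule. Partner A is `COc1cc[c:3](=[O:5])[nH:6]n1`, which bears C3, O5, N6 and H6, and partner B is `[OH2:2]`, which bears O2 and H2.

Partner A is a six-membered ring with two neighbouring nitrogens and a methoxy group on a ring carbon. C3 carries O5 and is bonded to N6, which carries H6. On the right of the arrow, C3-O5 drops to a single bond, O5 carries the former H2, and N6 bears no hydrogen. Partner B is the relay: O2 takes H6 and gives H2 to O5.

Does the relay stop at an intermediate, and how do the two bonds at H2 behave along the way? The path runs in one stage, and along the path O5-H2 and O2-H2 change together.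

Now the transition state itself. The two bonds that break start from H6-N6 measuring 1.02 Å at the reactant end of the path and O2-H2 measuring 0.99 Å. The saddle point shows 1.28 Å for H6-O2 and 1.13 Å for O5-H2 and 1.23 Å for H6-N6 and 1.34 Å for O2-H2 at the transition state. The two new bonds end at H6-O2 measuring 0.99 Å at the product end of the path and O5-H2 measuring 0.99 Å.

The charges are IAO charges and the bond orders are of Wiberg's kind, in the IAO basis, at B3LYP-D3(BJ)/ma-def2-SVP (with p functions on hydrogen). With that yardstick, how far has each bond come? For the pair at H2, O5-H2 has made 66% of its change in bond order at the transition state, and O2-H2 has made 64% of its change in bond order. For the pair at H6, H6-O2 has made 47% of its change in bond order, and H6-N6 has made 45% of its change in bond order. And the carbon-oxygen bond at C3? The calculation has C3-O5 with a bond order of 1.24.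

Where does this put the saddle point between the two ends? On average the four forming and breaking bonds stand at 56% of their change in bond order, and this is a central transition state. Which partner gives up charge on the way there? Partner A has given up 0.10 e of charge at the transition state, and partner B has taken up 0.10 e of charge at the transition state.

How high is the pass? Unless something else is named, an energy here is an enthalpy at ωB97M-V/def2-TZVP on geometries from B3LYP-D3(BJ)/ma-def2-SVP (with p functions on hydrogen) in a conductor-like polarizable continuum model of water, and a barrier is counted from the complex of the two partners; the geometries were optimised in that medium too. The climb comes out as a 13.9 kcal/mol barrier at ωB97M-V/def2-TZVP//B3LYP-D3(BJ)/ma-def2-SVP (with p functions on hydrogen) in a conductor-like polarizable continuum model of water, in enthalpy, above the complex of the two partners.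

What does it cost to bend each partner into its shape at the pass? The electronic distortion energy of partner A at B3LYP-D3(BJ)/ma-def2-SVP (with p functions on hydrogen) in a conductor-like polarizable continuum model of water, 21.8 kcal/mol, is smaller than that of partner B, 40.8 kcal/mol. Set against this is an electronic interaction energy of -50.0 kcal/mol between the two distorted partners at the transition state at B3LYP-D3(BJ)/ma-def2-SVP (with p functions on hydrogen) in a conductor-like polarizable continuum model of water.

Where does the step end? The path closes with a 5.7 kcal/mol reaction energy at ωB97M-V/def2-TZVP//B3LYP-D3(BJ)/ma-def2-SVP (with p functions on hydrogen) in a conductor-like polarizable continuum model of water, in enthalpy, between the minima at the two ends of the path.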